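A: The forecaster saw the drawn structures, the bonds that change, the level and the medium; it saw no number of the calculation. The step on the page is `C[Si](C)(C)[C:4]1=[CH:1][C@H:8]2[O:11][C:2](=O)[C@@H:7]1[C:3](Br)=[CH:5]2>>C[Si](C)(C)[c:4]1[cH:1][cH:8][cH:5][c:3](Br)[cH:7]1.O=[C:2]=[O:11]`

B: What can be read off that drawing alone?

A: The six-membered carbon ring runs C4, C1, C8, C5, C3, C7. C4-C1 and C3-C5 are drawn double. The trimethylsilyl group sits on C4 and the bromine on C3. A bridge of O11 and the carbonyl carbon C2 joins C8 to C7.

B: And which bonds go?

A: C7-C2 and C8-O11 break. The bridge leaves as carbon dioxide and the carbon ring ends up as a benzene ring.

A: The step drawn here, read from left to right, is a retro-Diels-Alder loss of carbon dioxide from the bicyclic adduct of a 2-pyrone and an alkyne.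

B: What did the forecaster make of the overall change?

A: The forecaster reasoned that a bicyclic skeleton giving way to a benzene ring and a small stable molecule should release a great deal of energy. It concluded that the transition state should lie early on the path.

B: Would the two breaking bonds stretch alike?

A: The forecaster expected C7-C2 to stretch further than C8-O11. It thought C7-C2 the weaker bond, and it reasoned that loosening it would leave an acyl-type carbon stabilized by the attached oxygens. C8-O11 should lag, the forecaster argued, since its cleavage would build charge on a carbon mistakenly taken to have only weak help from the neighbouring vinylic positions; C8 is in fact doubly allylic, so a charge there would be well stabilized.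

B: And the height of the climb?

A: The forecaster expected the benzene ring to begin building partway along the path, and it reasoned that this would keep the barrier in check even with two bonds to cleave. It judged that the silyl group and the bromine would tune the barrier only slightly and would roughly cancel.

B: Where does the calculation start?

A: With the energies. What follows is free energy (harmonic, 1 atm) at ωB97M-V/def2-TZVP on geometries from B3LYP-D3(BJ)/def2-SVP in the gas phase wherever nothing else is named, with each barrier counted from the reactant at its lowest located minimum.

B: What separates the two ends of the step?

A: The calculation gives a -54.9 kcal/mol reaction energy in free energy (harmonic, 1 atm) between the separate, relaxed molecules of the two sides at ωB97M-V/def2-TZVP//B3LYP-D3(BJ)/def2-SVP in the gas phase.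

B: And the climb to the saddle point?

A: The climb comes out as an 18.0 kcal/mol barrier in free energy (harmonic, 1 atm) above the reactant at its lowest located minimum at ωB97M-V/def2-TZVP//B3LYP-D3(BJ)/def2-SVP in the gas phase. The blind forecast of 24.0 kcal/mol for the barrier in free energy (harmonic, 1 atm) above the reactant at its lowest located minimum at ωB97M-V/def2-TZVP//B3LYP-D3(BJ)/def2-SVP in the gas phase lies 6.0 kcal/mol over the calculated value.

B: Now the geometry. What happens to the carbon-carbon bond of the bridge?

A: The optimised structures show C7-C2 at 1.55 Å at the reactant end of the path and C7-C2 at 1.72 Å at the transition state. The forecast of 2.20 Å for C7-C2 is 0.48 Å longer than the calculated value.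

B: And the carbon-oxygen bond?

A: Along the same path the structures show C8-O11 at 1.47 Å at the reactant end of the path and C8-O11 at 1.95 Å at the transition state. The forecast of 2.02 Å for C8-O11 is 0.07 Å longer than the calculated value and counts as a hit.

B: Which measures go beyond lengths?

A: Bond orders are Wiberg bond orders in the IAO basis and charges are IAO charges, at B3LYP-D3(BJ)/def2-SVP. The saddle point has C7-C2 with a bond order of 0.67 at the transition state and C8-O11 with a bond order of 0.44.

B: What is the carbon ring doing at that point?

A: The two bonds drawn double in the reactant show C4-C1 with a bond order of 1.70 and C3-C5 with a bond order of 1.65. The ring bonds at C8 show C1-C8 with a bond order of 1.16 and C8-C5 with a bond order of 1.18. The ring bonds at C7 show C7-C4 with a bond order of 1.06 and C7-C3 with a bond order of 1.09.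

B: And the departing bridge?

A: Its remaining link has O11-C2 with a bond order of 1.40. The oxygen of that link shows a charge of -0.33 e on O11 at the reactant end of the path and a charge of -0.40 e on O11 at the transition state.

B: How far along are the two breaking bonds?

A: C7-C2 has covered 26% of the way to its product bond order, and C8-O11 has covered 51% of the way to its product bond order. In the comparison of the pair, at the transition state, C7-C2 is less advanced than C8-O11. The blind forecast that C7-C2 would stretch further and C8-O11 would lag does not hold.

B: Can the pair be put on one scale?

A: The computed path assigns it a synchronicity of 0.67 at the transition state. On average the two breaking bonds stand at 38% of their change in bond order at the transition state. The blind forecast that the transition state would be early holds: the transition state is early.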